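The path starts at its reactant end, where no bond has begun to change, and the step is drawn as `C[C@@H]1[C@@H](C(F)(F)F)[C@:1]2(C)[N:8]=[CH:9][C@H:4]1[N:2]=[N:3]2>>C[C@@H]1[C@@H](C(F)(F)F)[C:1](C)=[N:8][CH:9]=[CH:4]1.[N:2]#[N:3]`. The step drawn here, read from left to right, is a retro-Diels-Alder loss of dinitrogen from the bicyclic adduct of an azine and an alkene. The reactant, `C[C@H]1[C@H:4]2[CH:9]=[N:8][C@:1](C)([N:3]=[N:2]2)[C@@H]1C(F)(F)F`, is a bicyclic molecule with two bridgehead carbons, C1 and C4, linked by three bridges of two atoms each. One bridge is N3 and N2, joined by a double bond, with N3 on C1 and N2 on C4. A second bridge is N8 and C9, also joined by a double bond, with N8 on C1 and C9 on C4. The third bridge is a pair of saturated carbons, each carrying one hydrogen.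

The groups differ from one bridgehead to the other. C1 carries a methyl group, and its four neighbours are N3, N8, the methyl carbon and a saturated carbon of the third bridge. That saturated neighbour of C1 carries the trifluoromethyl group. C4 carries a hydrogen, and its saturated neighbour carries a second methyl group. C9 carries a hydrogen as well.

Two bonds break in this step, C1-N3 and N2-C4, one at each end of the nitrogen bridge. N3 and N2 leave as `[N:2]#[N:3]`. N3-N2 is drawn double in the reactant and triple in the departing molecule. The remaining atoms stay joined as `C[C:1]1=[N:8][CH:9]=[CH:4][C@H](C)[C@H]1C(F)(F)F`, a six-membered ring with one nitrogen, N8. C1-N8 rises to a double bond. C4-C9 rises to a double bond. C9-N8 drops to a single bond. The drawn product has the chain C1, N8, C9, C4 with a double bond at each end and a single bond in the middle. The saturated pair still links C1 to C4, with the trifluoromethyl group next to C1 and the methyl group next to C4. C1 keeps its methyl group, C4 and C9 keep their hydrogens, and C1 and C4 each end with three neighbours. Of the changes drawn, the two breaking bonds C1-N3 and N2-C4 are the ones to watch along the path.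

At B3LYP-D3(BJ)/def2-SVP in the gas phase: electronic energies, counted from the minimum at the reactant end of the path; a bond's progress is the share made of its change in Wiberg bond order between the path's two ends. The barrier comes to 7.1 kcal/mol, the reaction energy to -33.0 kcal/mol. The saddle point has C1-N3 at 1.83 Å (bond order 0.56) and N2-C4 at 1.82 Å (bond order 0.58). On the mean the two breaking bonds have come 39% of their way at the saddle point; the 376 steps of its class computed alike show a median of 39%, eight of ten between 36% and 42%: this step lies inside that span. These steps split at their median reaction energy, -35.3 kcal/mol: the more downhill half has its saddle points at a median of 38%, the other half at 39%: within a point of each other: in this class the two halves do not part; this step is of the less downhill half. Beside two other classes computed alike, from the most downhill on, each with its median reaction energy and the median of how far the bonds have come at its saddle points: this step's own class, 376 steps: -35.3 kcal/mol, 39%; 507 steps of the kind a 1,3-dipolar cycloaddition of an azide to an alkene: -20.3 kcal/mol, 35%; 189 steps of the kind a loss of dihydrogen from a five-membered ring (a 1,4-elimination across the ring): +10.5 kcal/mol, 47%. Within 3 points of the median of this step's class: there lie eight of ten or more of its steps, and so much a next step of the class has to allow for.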